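Look at the board with me, and you see what the forecaster saw: `CC(=O)[C:6]#[N+:8][N-:1]C.FC(F)[C:7]#[CH:3]>>CC(=O)[c:6]1[n:8][n:1](C)[cH:3][c:7]1C(F)F`. The forecaster thought at once of a single kinetic event that would build a five-membered ring from the two molecules. As drawn, from left to right, this step is a 1,3-dipolar cycloaddition of a nitrile imine to an alkyne. Partner A is `C[N-:1][N+:8]#[C:6]C(C)=O`, which bears N1, C6 and N8, and partner B is `[CH:3]#[C:7]C(F)F`, which bears C3 and C7. Read the drawing before anything else. C6 carries the acetyl group, N1 carries the methyl group, C7 carries the difluoromethyl group, and C3 is the terminal carbon with its hydrogen. C6-C7 and N1-C3 are the two new bonds.

How high should the climb be? The forecaster reasoned that the acetyl group would withdraw electron density from C6. It reasoned that the difluoromethyl group on C7 would withdraw as well. To the forecaster that pair was electronically mismatched, and that mismatch should keep the barrier from being very low.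

And would the two new bonds grow evenly? The forecaster expected an asynchronous transition state. The forecaster reasoned that C6-C7 would be the more developed bond because the electrophilic acetyl-bearing carbon should engage the alkyne first. The forecaster reasoned that N1-C3 would trail, with a substituent on N1 and a more localized negative charge there. Where on the path would the saddle point stand? The forecaster judged it central because the partners should already be bent and the shorter bond should be substantially formed.

Now for the calculation. What kind of path is it? The path runs in one stage, and the saddle point has a single imaginary frequency of 303i cm-1. One convention now: what follows is electronic energy at ωB97M-V/def2-TZVP on geometries from B3LYP-D3(BJ)/def2-SVP in the gas phase, with each barrier counted from the complex of the two partners, wherever nothing else is named. How much does the whole step release? The calculation gives a -114.8 kcal/mol reaction energy at ωB97M-V/def2-TZVP//B3LYP-D3(BJ)/def2-SVP in the gas phase, in electronic energy, between the minima at the two ends of the path.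

What does deformation cost at the saddle point? For the dipole side you meet an electronic distortion energy of partner A of 10.1 kcal/mol at B3LYP-D3(BJ)/def2-SVP in the gas phase. Beside it stands an electronic distortion energy of partner B of 4.8 kcal/mol at B3LYP-D3(BJ)/def2-SVP in the gas phase. Opposing these costs is an electronic interaction energy of -14.8 kcal/mol between the two distorted partners at the transition state at B3LYP-D3(BJ)/def2-SVP in the gas phase. How high is the climb itself? In the calculation the step has a 10.8 kcal/mol barrier at ωB97M-V/def2-TZVP//B3LYP-D3(BJ)/def2-SVP in the gas phase, in electronic energy, above the complex of the two partners. The blind forecast of 12.0 kcal/mol for the barrier in electronic energy above the complex of the two partners at ωB97M-V/def2-TZVP//B3LYP-D3(BJ)/def2-SVP in the gas phase proved 1.2 kcal/mol too high, which counts as a hit.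

What about the carbon-carbon contact? The optimised structure has C6-C7 at 2.34 Å at the transition state, on the way to C6-C7 at 1.42 Å at the product end of the path. The blind forecast of 2.18 Å for C6-C7 at the transition state proved 0.16 Å too short. And the nitrogen-carbon contact? The saddle point shows N1-C3 at 2.45 Å, on the way to N1-C3 at 1.36 Å at the product end of the path. The blind forecast of 2.40 Å for N1-C3 at the transition state proved 0.05 Å too short, which counts as a hit.

For the electrons you need one more convention: by bond order is meant the Wiberg bond order in the IAO basis, by charge the IAO charge, at B3LYP-D3(BJ)/def2-SVP. Which frontier pairing has the narrower gap? The gap from the HOMO of partner B to the LUMO of partner A at B3LYP-D3(BJ)/def2-SVP, 6.9 eV, is larger than the gap from the HOMO of partner A to the LUMO of partner B at B3LYP-D3(BJ)/def2-SVP, 6.4 eV. How much charge crosses at the saddle point? Partner A has given up 0.05 e of charge at the transition state, and partner B has taken up 0.05 e of charge at the transition state.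

How far have the new bonds come? The saddle point has a bond order of 0.20 for C6-C7 at the transition state and a bond order of 0.18 for N1-C3. The links already present stand at a bond order of 1.53 for N8-N1, a bond order of 2.01 for C6-N8 and a bond order of 2.66 for C7-C3. C6-C7 has made 16% of its change in bond order, and N1-C3 has made 14% of its change in bond order. On average the two forming bonds stand at 15% of their change in bond order. The blind forecast that the transition state would be central does not hold: the saddle point is early.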